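When people quote the barrier of this boron step, which number do they mean, and from where is it counted?

Start with the ring of atoms in which the bonds change, and read it from the drawing: `C[B:1](C)[O:7][CH:2]=[CH2:9].CCOC[CH:6]=[O:3]>>CCOC[C@H:6]([CH2:9][CH:2]=[O:7])[O:3][B:1](C)C`. Walk around it: B1, O7, C2, C9, C6, O3 and back to B1, six atoms in all. On the left, boron holds O7, and O7 holds C2, which carries a double bond to C9. The aldehyde brings C6 and O3. C9-C6 forms, B1-O3 forms and O7-B1 breaks. In the same step C2-O7 rises to a double bond, C9-C2 drops to a single bond and O3-C6 drops to a single bond. The step drawn here, read from left to right, is an aldol addition of a boron enolate to an aldehyde over a ring of six in which boron passes from the enolate's oxygen to the aldehyde's. At the saddle point, the six atoms lie roughly as in the boat form of cyclohexane.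

Three things are open. How high does the saddle point stand? From which starting point is that height counted? And how far does the figure move when the method changes and the geometries stay?

We need a convention before any figure. Unless something else is named, barriers are counted from the separated molecules and given in electronic energy, in the gas phase, at ωB97M-V/def2-TZVP//B3LYP-D3(BJ)/def2-SVP. On that footing the step has a barrier of 16.0 kcal/mol at ωB97M-V/def2-TZVP//B3LYP-D3(BJ)/def2-SVP in the gas phase, in electronic energy, above the separated molecules.

What if the two molecules have already come together? The same saddle point then carries a barrier of 22.1 kcal/mol at ωB97M-V/def2-TZVP//B3LYP-D3(BJ)/def2-SVP in the gas phase, in electronic energy, above the complex of the two partners. Both figures are correct, and each names its own zero.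

How far apart do the two zeros lie? Take the level that optimised the geometries, where the step has a barrier of 10.4 kcal/mol at B3LYP-D3(BJ)/def2-SVP in the gas phase, in electronic energy, above the separated molecules. Counted from the complex of the two partners the barrier in electronic energy at B3LYP-D3(BJ)/def2-SVP in the gas phase is 10.2 kcal/mol higher than counted from the separated molecules. The depth of the complex is no sharp number here: in a double-zeta basis close partners borrow each other's basis functions, and that lowers both the complex and the transition state by a few kcal/mol against the separated molecules.

Now hold the structures fixed and change only the method used for the energy. The barrier in electronic energy above the separated molecules in the gas phase, always with the saddle point and the minima on both sides as optimised at B3LYP-D3(BJ)/def2-SVP, comes to 10.4 kcal/mol at B3LYP-D3(BJ)/def2-SVP, 15.5 kcal/mol at M06-2X/6-311+G(d,p), 8.0 kcal/mol at PBE0-D3(BJ)/def2-SVP, 18.3 kcal/mol at ωB97X-D/def2-TZVP and 16.0 kcal/mol at ωB97M-V/def2-TZVP. Each of these can be read against the level of the geometries, so take them one by one. To begin with, set against B3LYP-D3(BJ)/def2-SVP, M06-2X/6-311+G(d,p)//B3LYP-D3(BJ)/def2-SVP raises the barrier, counted from the separated molecules, by 5.1 kcal/mol; both barriers are in electronic energy in the gas phase. Next, set against B3LYP-D3(BJ)/def2-SVP, ωB97X-D/def2-TZVP//B3LYP-D3(BJ)/def2-SVP raises the barrier, counted from the separated molecules, by 7.9 kcal/mol; both barriers are in electronic energy in the gas phase. And finally, set against B3LYP-D3(BJ)/def2-SVP, PBE0-D3(BJ)/def2-SVP//B3LYP-D3(BJ)/def2-SVP lowers the barrier, counted from the separated molecules, by 2.4 kcal/mol; both barriers are in electronic energy in the gas phase.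

Where does the step lead?

The calculation finds a reaction energy of -14.1 kcal/mol at B3LYP-D3(BJ)/def2-SVP in the gas phase, in electronic energy, between the minima at the two ends of the path.

The path ends with a reaction energy of -14.3 kcal/mol at ωB97M-V/def2-TZVP//B3LYP-D3(BJ)/def2-SVP in the gas phase, in electronic energy, between the minima at the two ends of the path.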